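`C[S@@:5]([S:4][CH3:8])=[O:7]`

Each sulfur of the reactant carries a methyl group, and S5 also carries O7: `C[S@@:5]([S:4][CH3:8])=[O:7]>>[CH2:8]=[S:4].C[S:5][OH:7]`. The step drawn here, read from left to right, is a syn elimination of a thiosulfinate over five centres, giving a thiocarbonyl compound and a sulfenic acid. S4 and S5 are joined by a single bond, and S5 is drawn with a defined configuration. C8 is the methyl carbon on S4, and H8 is one of its three hydrogens. O7 is drawn with a double bond to S5 and has no hydrogen in the reactant. H8 passes from C8 to O7: H8-C8 breaks and H8-O7 forms. S4-S5 breaks in the same step. C8-S4 rises to a double bond, and S5-O7 drops to a single bond. The two products are thioformaldehyde, from C8 and S4, and methanesulfenic acid, from S5, O7 and H8. At the saddle point, H8, C8, S4, S5 and O7 form a ring of five atoms. Nothing was optimised in a solvent model: the gas-phase geometries are kept, and the energy in such a model is computed on them as they are; the zero of every barrier is the reactant at its lowest located minimum; the level is B3LYP-D3(BJ)/def2-SVP throughout, and the kind of energy is electronic. This step's barrier is 17.1 kcal/mol in the gas phase and 18.6 kcal/mol in a conductor-like polarizable continuum model of acetonitrile, a shift of +1.5 kcal/mol with the change of medium. Among the steps counted for the class, 89 in all, the median shift of the barrier is +0.9 kcal/mol; eight of ten lie between +0.1 kcal/mol and +1.5 kcal/mol; this step is one of the counted; it lies at the upper edge of that span. Should a further step of the class come up, add 0.9 kcal/mol to its barrier in the gas phase to estimate the one in the conductor-like model of acetonitrile, plus or minus 0.8 kcal/mol, the span's greatest distance from the median; the margin is as wide as the shift scatters in the class and says nothing of a model's accuracy; the margin of this class is larger than half of its median shift (0.8 kcal/mol against 0.9 kcal/mol): in eight of ten counted steps the barrier shifts the same way, by +0.1 kcal/mol at one end and +1.5 kcal/mol at the other. With this step's own numbers the rule reads 17.1 kcal/mol plus 0.9 kcal/mol, or 18.0 kcal/mol, and the calculation in the conductor-like model of acetonitrile has 18.6 kcal/mol, so that 0.6 kcal/mol lies between the two, inside the margin; the barrier in the gas phase, left as it is, lies 1.5 kcal/mol from the value computed in the conductor-like model of acetonitrile. A basis as small as def2-SVP describes oxidised sulfur poorly. On the same geometries the more reliable ωB97M-V/def2-TZVP gives this step a gas-phase barrier of 28.3 kcal/mol.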